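Let us put the step on the board and read the groups around the reacting atoms: `c1ccc([C:9]#[N+:4][S-:6])cc1.C[C:3](c1ccco1)=[CH2:2]>>C[C@:3]1(c2ccco2)[C:9](c2ccccc2)=[N:4][S:6][CH2:2]1`. In the first molecule, C9 carries a phenyl ring and is bonded to N4. N4 bears a formal positive charge and is bonded to S6, which bears a formal negative charge and ends the chain. In the second molecule, C3 carries a methyl group and a furan ring, while C2 is a bare methylene end.

As drawn, from left to right, this step is a 1,3-dipolar cycloaddition of a nitrile sulfide to an alkene.

Reading across the drawing, C9-C3 forms, S6-C2 forms, C9-N4 drops to a double bond, and C3-C2 drops to a single bond. The product is a five-membered ring holding one sulfur and one nitrogen. In it, C3 has four carbon neighbours.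

What would we think with no computer at hand? The forecaster reasoned that making a quaternary center at C3 should cost energy at the transition state. It expected the furyl group to twist out of conjugation as C3 pyramidalizes. The forecaster reasoned that an energetic nitrile sulfide should find a good orbital match in an alkene made electron-rich by the furyl and methyl groups. The forecaster concluded that this ease would offset part of the cost at C3. For the reaction energy, the forecaster reasoned that two new sigma bonds in place of two pi bonds should strongly favour the cycloadduct, and that the unstable dipole should add to this. It expected the lost conjugation and the quaternary carbon to trim that gain.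

Now we need a convention for the numbers: here the level is ωB97M-V/def2-TZVP//B3LYP-D3(BJ)/def2-SVP in the gas phase, energies are told in electronic energy and a barrier is measured from the separated molecules, save where something else is named. The calculation finds a 9.5 kcal/mol barrier in electronic energy above the separated molecules at ωB97M-V/def2-TZVP//B3LYP-D3(BJ)/def2-SVP in the gas phase. The blind forecast of 16.0 kcal/mol for the barrier in electronic energy above the separated molecules at ωB97M-V/def2-TZVP//B3LYP-D3(BJ)/def2-SVP in the gas phase proved 6.5 kcal/mol too high.

Let us walk along the ladder of energies. Next stands a 10.1 kcal/mol barrier in electronic energy with zero-point energy above the separated molecules at ωB97M-V/def2-TZVP//B3LYP-D3(BJ)/def2-SVP in the gas phase. Enthalpy comes in with a 9.8 kcal/mol barrier in enthalpy above the separated molecules at ωB97M-V/def2-TZVP//B3LYP-D3(BJ)/def2-SVP in the gas phase.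

The quantity of activation on the next rung is the one that enters a rate constant: the thermodynamic cost of reaching the saddle point at a given temperature. On this rung we read a 23.1 kcal/mol barrier in free energy (harmonic, 1 atm) above the separated molecules at ωB97M-V/def2-TZVP//B3LYP-D3(BJ)/def2-SVP in the gas phase. With the low modes treated after Grimme, the entry is a 24.0 kcal/mol barrier in free energy (low modes after Grimme, 1 atm) above the separated molecules at ωB97M-V/def2-TZVP//B3LYP-D3(BJ)/def2-SVP in the gas phase. Our last rung, with the standard state changed, carries a 22.1 kcal/mol barrier in free energy (low modes after Grimme, 1 M) above the separated molecules at ωB97M-V/def2-TZVP//B3LYP-D3(BJ)/def2-SVP in the gas phase.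

So far every barrier starts from the separated molecules. The two partners also form a complex at the reactant end of the path, and that gives us a second zero. From there we write a 17.6 kcal/mol barrier in electronic energy above the complex of the two partners at ωB97M-V/def2-TZVP//B3LYP-D3(BJ)/def2-SVP in the gas phase. The same zero gives a 19.1 kcal/mol barrier in free energy (low modes after Grimme, 1 M) above the complex of the two partners at ωB97M-V/def2-TZVP//B3LYP-D3(BJ)/def2-SVP in the gas phase.

Where does the step lead? The computed pair of sides shows a reaction energy that comes to -46.8 kcal/mol in electronic energy between the separate, relaxed molecules of the two sides at ωB97M-V/def2-TZVP//B3LYP-D3(BJ)/def2-SVP in the gas phase. The blind forecast of -48.0 kcal/mol for the reaction energy in electronic energy between the separate, relaxed molecules of the two sides at ωB97M-V/def2-TZVP//B3LYP-D3(BJ)/def2-SVP in the gas phase proved 1.2 kcal/mol too low, which counts as a hit. The path itself shows a reaction energy that comes to -38.7 kcal/mol in electronic energy between the minima at the two ends of the path at ωB97M-V/def2-TZVP//B3LYP-D3(BJ)/def2-SVP in the gas phase. We also note a reaction energy that comes to -27.6 kcal/mol in electronic energy between the minima at the two ends of the path at B3LYP-D3(BJ)/def2-SVP in the gas phase.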